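Start with what sits where in `COC(=O)[C:4](C#N)=[N+:1]=[N-:5].COC(=O)[CH:3]=[CH2:2]>>COC(=O)[C@@:4]1(C#N)[N:1]=[N:5][C@H:3](C(=O)OC)[CH2:2]1`: C4 carries a methyl ester and a cyano group, and C3, one carbon of the alkene, carries a methyl ester as well. As drawn, from left to right, this step is a 1,3-dipolar cycloaddition of a diazo compound to an alkene.

Left-hand molecule, `COC(=O)[C:4](C#N)=[N+:1]=[N-:5]`: C4 has no hydrogen. It is tied to the ester carbon, to the cyano carbon and, by a double bond, to N1, and N1 is tied in turn to the terminal N5. As drawn, N1 has the formal plus charge and N5 the formal minus charge. Right-hand molecule, `[CH2:2]=[CH:3]C(=O)OC`, methyl acrylate: C3 bears one hydrogen and the ester, and C2 is the methylene end, with two hydrogens and nothing else on it.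

Two bonds form. C4-C2 joins the diazo carbon to the methylene end, and N5-C3 joins the terminal nitrogen to the ester-bearing alkene carbon. Note for redrawing: carbon pairs with the methylene end, nitrogen with the ester-bearing carbon. C4-N1 drops to a single bond, and C2-C3 drops to a single bond. N1-N5 is drawn double on both sides of the arrow. No bond breaks as drawn, and every atom of both molecules stays in the product.

New in the product is a ring of five atoms, C4, N1, N5, C3 and C2, with the formal charges gone. C4 now has four single bonds and keeps its ester and cyano group, C3 bears its ester, one hydrogen and N5, and C2 is a ring methylene between them. C4 and C3 are drawn as stereocentres.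

On geometries from B3LYP-D3(BJ)/def2-SVP throughout: electronic energies in the gas phase, with barriers from the separated molecules. -1.9 kcal/mol: by so much this step's barrier moves from M06-2X/def2-TZVP, 19.7 kcal/mol, to ωB97M-V/def2-TZVP, 17.8 kcal/mol. Of its class 633 steps are computed alike: for them that move has a median of -1.5 kcal/mol, and eight of ten lie between -2.0 kcal/mol and -0.9 kcal/mol: this step lies inside that span. The barrier at M06-2X/def2-TZVP with the class's median added came within 0.6 kcal/mol of the barrier at ωB97M-V/def2-TZVP in eight of ten or more of these steps: allow for as much on a next step of the class. Tried on this step: 18.2 kcal/mol expected, 17.8 kcal/mol found at ωB97M-V/def2-TZVP: off by 0.4 kcal/mol, inside the allowance.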